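The step `F[B-:8](F)([CH2:9][CH:2]=[CH2:5])[N+:4](Cc1ccoc1)=[CH2:3]>>F[B:8](F)[N:4](Cc1ccoc1)[CH2:3][CH2:5][CH:2]=[CH2:9]` requires one new carbon-carbon bond, C5-C3, and the loss of one bond from carbon to boron, C9-B8. The step drawn here, read from left to right, is a transfer of the allyl group from boron to the imine carbon within the adduct of an allylborane with an imine, over a ring of six, giving an aminoborane. In the reactant, B8 carries two fluorines, N4 and the allyl chain of C9, C2 and C5, while N4 carries the furylmethyl group and is doubly bonded to C3. B8 bears the formal negative charge and N4 the formal positive one, and the product has neither charge. The atoms B8, C9, C2, C5, C3 and N4 are the ring of six in which the bonds change, and at the saddle point this ring has a boat shape. In the same step the allyl chain moves its double bond: C5-C2 drops to a single bond and C2-C9 rises to a double bond. N4-C3 drops to a single bond as well.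

How high is the saddle point on the way from this adduct to the aminoborane? From which point does the count start? And how does the figure depend on the level of theory used for the energy? To fix the terms, the level is ωB97M-V/def2-TZVP//B3LYP-D3(BJ)/def2-SVP in the gas phase, the energies are given in electronic energy and a barrier is counted from the reactant at its lowest located minimum, unless something else is named. The climb to the saddle point comes out as a barrier of 15.8 kcal/mol at ωB97M-V/def2-TZVP//B3LYP-D3(BJ)/def2-SVP in the gas phase, in electronic energy, above the reactant at its lowest located minimum.

The adduct is one molecule, and the count starts from a structure of that molecule. A second starting point is the minimum in which the path from the saddle point ends on the reactant side. Measured this way, the step has a barrier of 14.3 kcal/mol at ωB97M-V/def2-TZVP//B3LYP-D3(BJ)/def2-SVP in the gas phase, in electronic energy, above the minimum at the reactant end of the path.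

The same geometries also serve for other levels of theory. Level after level on the same structures (the saddle point and the minima on both sides, from B3LYP-D3(BJ)/def2-SVP), the barrier in electronic energy above the reactant at its lowest located minimum in the gas phase reads 11.9 kcal/mol at B3LYP-D3(BJ)/def2-SVP, 10.5 kcal/mol at PBE0-D3(BJ)/def2-SVP, 16.0 kcal/mol at ωB97X-D/6-311+G(d,p), 14.6 kcal/mol at ωB97X-D/def2-SVP and 15.8 kcal/mol at ωB97M-V/def2-TZVP. Each of these can be set against the level that supplied the geometries. For the first pair, in electronic energy in the gas phase, the change from B3LYP-D3(BJ)/def2-SVP to PBE0-D3(BJ)/def2-SVP//B3LYP-D3(BJ)/def2-SVP lowers the barrier, counted from the reactant at its lowest located minimum, by 1.4 kcal/mol. On the same structures, in electronic energy in the gas phase, the change from B3LYP-D3(BJ)/def2-SVP to ωB97X-D/def2-SVP//B3LYP-D3(BJ)/def2-SVP raises the barrier, counted from the reactant at its lowest located minimum, by 2.7 kcal/mol. Likewise on those structures, in electronic energy in the gas phase, the change from B3LYP-D3(BJ)/def2-SVP to ωB97X-D/6-311+G(d,p)//B3LYP-D3(BJ)/def2-SVP raises the barrier, counted from the reactant at its lowest located minimum, by 4.1 kcal/mol.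

Where does the step lead? On the right stands the neutral aminoborane, with B8 bonded to two fluorines and N4, and with the chain C3, C5, C2 and C9 on N4. The step carries a -25.4 kcal/mol reaction energy at B3LYP-D3(BJ)/def2-SVP in the gas phase, in electronic energy, between the minima at the two ends of the path. The step also shows a -25.7 kcal/mol reaction energy at ωB97M-V/def2-TZVP//B3LYP-D3(BJ)/def2-SVP in the gas phase, in electronic energy, between the minima at the two ends of the path.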